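Which bonds, between which labelled atoms, have to be made and broken in `C1CC12[CH:2]=[CH:6][CH:5]=[CH:3]2.C[C:9](c1ccccc1)=[S:1]>>C[C@@:9]1(c2ccccc2)[C@H:2]2C3(CC3)[C@H:3]([CH:5]=[CH:6]2)[S:1]1`, and what barrier does the step carry?

The step drawn here, read from left to right, is a hetero-Diels-Alder reaction of a diene with a thiocarbonyl compound.

The bonds that form are C2-C9 and C3-S1. C9-S1, the double bond of the thioketone, drops to a single bond. In the diene, C2-C6 and C5-C3 each drop to a single bond, and C6-C5 rises to a double bond. The diene is a five-membered carbon ring: C2 and C3 are the ends of its diene unit, and C6 and C5 are its inner carbons. C2 and C3 each carry one hydrogen and are both bonded to the fifth ring carbon, a spiro centre shared with a cyclopropane ring. The two ends of the diene are alike as drawn. The thioketone has C9 as its thiocarbonyl carbon, with a methyl group and a phenyl group on it, and S1 is a terminal sulfur bonded to C9 alone. The product holds a new sulfur-containing ring, bridged by the spiro centre. In it, C9 bears the methyl group, the phenyl group, S1 and C2; S1 links C9 to C3; C2 bears C9 and its hydrogen, and C3 bears S1 and its hydrogen.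

B3LYP-D3(BJ)/def2-SVP, gas phase, for energies, geometries and harmonic frequencies alike; in this class two molecules meet at the saddle point, and both barriers count from the separated molecules. Zero-point energy is what a molecule's vibrations keep at absolute zero; a barrier takes in its change from starting point to saddle point. With zero-point energy the barrier of this step reads 6.8 kcal/mol, in electronic energy 5.7 kcal/mol: they differ by the correction, +1.1 kcal/mol. Counted over 148 of the class's steps, the correction has a median of +1.4 kcal/mol; the middle four fifths reach from +0.9 kcal/mol to +1.8 kcal/mol; the step told here lies inside that range. Once 1.4 kcal/mol was added, the electronic barrier came within the margin, 0.5 kcal/mol, of the barrier with zero-point energy in at least four of five counted steps; estimate a further step likewise. On this step the rule predicts 7.1 kcal/mol, the calculation finds 6.8 kcal/mol, 0.3 kcal/mol away, inside the margin.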